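`C[C:7]#[N+:5][CH2-:4].C/[CH:2]=[CH:9]\OC(F)(F)F>>C[C:7]1=[N:5][CH2:4][C@H:2](C)[C@@H:9]1OC(F)(F)F`

`C[C:7]#[N+:5][CH2-:4].C/[CH:2]=[CH:9]\C(F)(F)F>>C[C:7]1=[N:5][CH2:4][C@H:2](C)[C@@H:9]1C(F)(F)F`

Taken from left to right as drawn, each of the two reactions is a 1,3-dipolar cycloaddition of a nitrile ylide to an alkene.

Both reactions have the same ylide on the left-hand side: a chain of C7, N5 and the methylene end C4, with a methyl group on C7, a formal plus charge on N5 and a formal minus charge on C4. Beside it in both stands an alkene with C2 and C9 as its double-bonded carbons and a methyl group on C2. The right-hand side of each reaction is a single molecule, a five-membered ring of C7, N5, C4, C2 and C9. Two bonds form, the same in both members: C7-C9 and C4-C2. The C9-C2 double bond drops to a single bond. The carbon-nitrogen triple bond of the ylide stands as a double bond in the ring, and the formal charges are gone. The one group that is changed stands on C9: in the trifluoromethoxy member it is the trifluoromethoxy group, bound through its oxygen, and in the trifluoromethyl member the trifluoromethyl group, bound through its carbon. On the left-hand side C9 is an alkene carbon, and on the right-hand side it is a ring carbon between C7 and C2, so on both sides the group stands directly on an atom whose bonds change.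

Neither the kind of energy nor the medium changes: each number is an electronic reaction energy in the gas phase; both reaction energies are defined alike: the difference between the separate, relaxed molecules of the two sides, with the left-hand side subtracted; reactants and products keep the structures optimised at B3LYP-D3(BJ)/def2-SVP, at whichever level their energy is computed; lower means more negative or less positive, and a lower member is named only where the two differ by more than 1.0 kcal/mol.

Taken at B3LYP/def2-SVP, the reaction energy is -63.2 kcal/mol in the trifluoromethoxy member's case and -65.7 kcal/mol in the trifluoromethyl member's; the difference comes to 2.5 kcal/mol, and the lower value belongs to the trifluoromethyl member.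

For the reaction energy at B3LYP-D3(BJ)/def2-SVP the calculation returns -71.1 kcal/mol for the trifluoromethoxy member and -73.7 kcal/mol for the trifluoromethyl member; the difference comes to 2.6 kcal/mol, and the lower value belongs to the trifluoromethyl member.

On paper, the trifluoromethyl member's reaction forwards and the trifluoromethoxy member's backwards add up to an exchange, whose energy is the trifluoromethyl member's reaction energy less the trifluoromethoxy member's.

The trifluoromethoxy member's reaction energy shifts by -7.9 kcal/mol between B3LYP/def2-SVP and B3LYP-D3(BJ)/def2-SVP; the trifluoromethyl member's shifts by -8.0 kcal/mol; the difference reads -2.5 kcal/mol at B3LYP/def2-SVP and -2.6 kcal/mol at B3LYP-D3(BJ)/def2-SVP and so changes by 0.1 kcal/mol.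

For this class the count runs over 328 pairs, which draw on 315 reactions: a reaction energy shifts by 7.4 kcal/mol in the median, a difference by 0.7 kcal/mol (sizes only); eight in ten differences change by 1.3 kcal/mol at most; of 192 pairs with a lower member at B3LYP/def2-SVP, that member is still the lower at B3LYP-D3(BJ)/def2-SVP in 170, the other one in 2, and the call is too close in 20; this pair was itself counted for the class.

Looking ahead to the next pair of this class, the difference at B3LYP-D3(BJ)/def2-SVP can be put equal to the one at B3LYP/def2-SVP, a rule that is off by 1.3 kcal/mol or less eight times out of ten; of the 192 ranked pairs the ranking survives in 170; single reaction energies are shifted at least twice as much, 7.4 kcal/mol against 0.7 kcal/mol in the median; agreement between the two settings is counted; the accuracy of either level is a separate matter.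

Carried over unchanged, this pair's difference would be off by 0.1 kcal/mol, within the 1.3 kcal/mol allowed; the trifluoromethyl member stays the lower member, at B3LYP/def2-SVP and at B3LYP-D3(BJ)/def2-SVP.

How often such an estimate holds was counted on some computed cases of the class; for further cases it may hold less often.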